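`CCC[C:6]#[N+:9][S-:3].FC(F)[C:1]#[CH:7]`

Propyl sits on C6, the carbon end of `CCC[C:6]#[N+:9][S-:3]`. That carbon is triple-bonded to N9, and N9 is singly bonded to S3, which ends the chain. As drawn, N9 carries the formal plus charge and S3 the formal minus charge, and neither of these two atoms has any other substituent. The other molecule, `FC(F)[C:1]#[CH:7]`, is a three-carbon chain: a difluoromethyl group sits on C1, C1 is triple-bonded to C7, and C7 carries a single hydrogen. So one end of this triple bond is substituted and the other end is not. Both fluorines sit on the carbon next to C1. The methylene group of the propyl chain is next to C6, and two carbons run on beyond it.

The whole change is written `CCC[C:6]#[N+:9][S-:3].FC(F)[C:1]#[CH:7]>>CCC[c:6]1[n:9][s:3][cH:7][c:1]1C(F)F`. In the step drawn, C6-C1 forms, joining the carbon with the propyl group to the carbon with the difluoromethyl group, and S3-C7 forms, joining sulfur to the carbon with the hydrogen. No bond is lost as drawn. C6-N9 and C1-C7, triple bonds in the reactants, remain as connections and end up as ring bonds.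

The product is `CCC[c:6]1[n:9][s:3][cH:7][c:1]1C(F)F`, an isothiazole. Its ring is five-membered, made of three carbons, one nitrogen and one sulfur, with the nitrogen and sulfur adjacent. Going round the ring, the atoms run C6, N9, S3, C7, C1, and C1 is bonded back to C6. The propyl group stays on C6, beside N9. The difluoromethyl group stays on C1, so the two groups end up on neighbouring ring carbons. The hydrogen stays on C7, which stands between S3 and C1.

For this reaction's class there is a card, counted over 59 reactions that we computed ourselves; as drawn, each is a 1,3-dipolar cycloaddition of a nitrile sulfide to an alkyne, and each has a path that joins its two ends; all of them are computed here along the path that bonds the substituted carbon of the alkyne to the carbon end of the dipole, and vary in the group on the nitrile sulfide's carbon and in the group on the triple bond. At ωB97M-V/def2-TZVP//B3LYP-D3(BJ)/def2-SVP in the gas phase, all energies are electronic; a barrier counts from the separated molecules. Eight of ten barriers of the card lie between 5.0 kcal/mol and 13.3 kcal/mol; the median is 6.8 kcal/mol. Tried on its own members, each left out in turn, the median of the others misses the calculated barrier by 3.2 kcal/mol on the mean; 37% of these estimates lie within two kcal/mol. The card's estimate for this reaction, made without it, comes to 7.2 kcal/mol. The barrier from the calculation itself is 6.2 kcal/mol. That lies inside the span of the card's middle eight tenths. The estimate came out 1.0 kcal/mol too high, a miss smaller than the card's mean error of 3.2 kcal/mol. At the saddle point, for C6-C1 the card's middle eight tenths run from 2.31 Å to 2.45 Å, the card's estimate is 2.40 Å, the calculated length 2.37 Å; for S3-C7 the card's middle eight tenths run from 2.55 Å to 2.75 Å, the card's estimate is 2.65 Å, the calculated length 2.68 Å. As judged by how far its bonds have changed, the saddle point is early.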